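Notes to self on this ring-closing step. Start with what the forecaster had: the two structures, the bonds that change, the level, the medium and the question. It had no energy, no length and no bond order from the calculation.

Partner A is `[CH2:7]=[S+:8][O-:4]`, which bears O4, C7 and S8, and partner B is `[CH:5]#[C:3]C`, which bears C3 and C5. As drawn, C7 is double-bonded to S8, and S8 also bears O4. S8 carries a formal plus charge and O4 a formal minus charge. C3 bears the methyl group and is triple-bonded to the terminal C5. Two bonds form, C7-C5 and O4-C3, and C7-S8 drops to a single bond. The drawn product is a ring of five atoms, C3, C5, C7, S8 and O4, with a double bond between C3 and C5.

The forecaster reasoned that the two ends of partner A would behave differently. It thought C7 would carry the nucleophilic character and O4 would be slow to bond to carbon. The forecaster argued that the methyl group would help C3 bear positive charge, and it reasoned that C5 would be the exposed end. Both arguments should push the same way: C7 should reach C5 first, and O4 should close onto C3 subsequently. The forecaster expected C7-C5 to be clearly shorter than O4-C3 at the transition state.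

For the barrier, the forecaster judged an alkyne to be a poorer partner than an alkene here. It also thought that closure at the oxygen end would be reluctant, and it argued that joining two molecules would cost entropy. All three should weigh on the barrier. The forecaster pictured the forming bonds as still long and the alkyne as only partly bent, and it concluded that the transition state should sit near the middle of the path.

Now the calculation, geometry to begin with. For the carbon-carbon contact, the optimised structures have C7-C5 measuring 2.11 Å at the transition state and C7-C5 measuring 1.51 Å at the product end of the path. The blind forecast of 2.15 Å for C7-C5 at the transition state came out 0.04 Å too long, which counts as a hit. The oxygen end comes next, with O4-C3 measuring 2.37 Å and O4-C3 measuring 1.36 Å at the product end of the path. For that distance, the blind forecast of 2.45 Å for O4-C3 at the transition state came out 0.08 Å too long, which counts as a hit.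

Then the orbitals of the separate partners: the gap from the HOMO of partner B to the LUMO of partner A at B3LYP-D3(BJ)/def2-SVP, 5.0 eV, is smaller than the gap from the HOMO of partner A to the LUMO of partner B at B3LYP-D3(BJ)/def2-SVP, 8.5 eV.

Now the energies. Unless something else is named, an energy here is a free energy (low modes after Grimme, 1 M) at ωB97M-V/def2-TZVP on geometries from B3LYP-D3(BJ)/def2-SVP in the gas phase, and a barrier is counted from the separated molecules. The step as a whole has a reaction energy in free energy (low modes after Grimme, 1 M) between the separate, relaxed molecules of the two sides at ωB97M-V/def2-TZVP//B3LYP-D3(BJ)/def2-SVP in the gas phase that comes to -38.8 kcal/mol. Next, the cost of shaping the two partners: the electronic distortion energy of partner B at B3LYP-D3(BJ)/def2-SVP in the gas phase, 8.3 kcal/mol, is smaller than that of partner A, 12.3 kcal/mol. Set beside it is an electronic interaction energy of -9.5 kcal/mol between the two distorted partners at the transition state at B3LYP-D3(BJ)/def2-SVP in the gas phase. The climb itself starts from a barrier of 11.0 kcal/mol in electronic energy above the separated molecules at B3LYP-D3(BJ)/def2-SVP in the gas phase. One check on the surroundings: going from the gas phase to the SMD (solvation model based on density) continuum model of acetonitrile at B3LYP-D3(BJ)/def2-SVP, in electronic energy, raises the barrier, counted from the separated molecules, by 1.6 kcal/mol. Back to the free energy, across the functionals: the barrier in free energy (low modes after Grimme, 1 M) above the separated molecules in the gas phase, always with the saddle point and the minima on both sides as optimised at B3LYP-D3(BJ)/def2-SVP, comes to 21.4 kcal/mol at B3LYP-D3(BJ)/def2-SVP, 27.8 kcal/mol at B3LYP-D3(BJ)/def2-TZVP, 30.9 kcal/mol at M06-2X/def2-TZVP, 32.8 kcal/mol at ωB97X-D/def2-TZVP and 31.3 kcal/mol at ωB97M-V/def2-TZVP. The blind forecast of 28.0 kcal/mol for the barrier in free energy (low modes after Grimme, 1 M) above the separated molecules at ωB97M-V/def2-TZVP//B3LYP-D3(BJ)/def2-SVP in the gas phase came out 3.3 kcal/mol too low.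

How far along the path does the saddle point stand? Bond orders are Wiberg bond orders in the IAO basis, at B3LYP-D3(BJ)/def2-SVP. The two new bonds show a bond order of 0.40 for C7-C5 at the transition state and a bond order of 0.22 for O4-C3. Around the ring, the remaining bonds show a bond order of 1.36 for C7-S8, a bond order of 2.48 for C5-C3 and a bond order of 1.18 for S8-O4. In terms of progress, C7-C5 has made 38% of its change in bond order, and O4-C3 has made 21% of its change in bond order. The optimised structure has a synchronicity of 0.71 at the transition state. Along the path the bonds change in one stage, and along the path C7-C5 changes before O4-C3. On average the two forming bonds stand at 30% of their change in bond order at the transition state. The blind forecast that the transition state would be central does not hold: the transition state is early.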